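`CC(C)[C:4]1=[CH:9][C@H:6](C)[S:7](=O)(=O)[CH2:5]1`

The five-membered ring holds S7, which carries two oxygens and is bonded to C5 and C6. C6 bears a methyl group and one hydrogen, C5 is a ring methylene between S7 and C4, C4 bears an isopropyl group, and C9 carries one hydrogen and is doubly bonded to C4. The step as drawn is `CC(C)[C:4]1=[CH:9][C@H:6](C)[S:7](=O)(=O)[CH2:5]1>>CC(C)[C:4](/[CH:9]=[CH:6]/C)=[CH2:5].O=[S:7]=O`. The step drawn here, read from left to right, is a cheletropic loss of sulfur dioxide from a 3-sulfolene to a diene. Reading the two sides against each other, C6-S7 and C5-S7 break, C6-C9 rises to a double bond, C4-C5 rises to a double bond, and C9-C4 drops to a single bond. Sulfur departs with both of its oxygens, and the methyl and isopropyl groups stay on the diene.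

From the structures the forecaster reasoned that the two bonds to sulfur should be weak and that the developing conjugation of the diene should help the saddle point. The methyl group on C6 should weaken the carbon-sulfur bond at that carbon and should lower the barrier. For the reaction energy the forecaster reasoned that breaking two carbon-sulfur bonds for one new carbon-carbon pi bond and some conjugation would cost energy. The alkyl groups on the diene should soften that cost.

Barriers are counted from the reactant at its lowest located minimum; unless something else is named they are given in electronic energy, in the gas phase, at ωB97M-V/def2-TZVP//B3LYP-D3(BJ)/def2-SVP. The climb to the saddle point comes out as a 33.6 kcal/mol barrier in electronic energy above the reactant at its lowest located minimum at ωB97M-V/def2-TZVP//B3LYP-D3(BJ)/def2-SVP in the gas phase. The blind forecast of 32.0 kcal/mol for the barrier in electronic energy above the reactant at its lowest located minimum at ωB97M-V/def2-TZVP//B3LYP-D3(BJ)/def2-SVP in the gas phase was 1.6 kcal/mol too low, which counts as a hit.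

The same saddle point can be quoted in other kinds of energy. Counting zero-point energy gives a 31.6 kcal/mol barrier in electronic energy with zero-point energy above the reactant at its lowest located minimum at ωB97M-V/def2-TZVP//B3LYP-D3(BJ)/def2-SVP in the gas phase. The thermal correction to enthalpy gives a 31.9 kcal/mol barrier in enthalpy above the reactant at its lowest located minimum at ωB97M-V/def2-TZVP//B3LYP-D3(BJ)/def2-SVP in the gas phase. The free energy of activation is the difference in free energy between the saddle point and the reactant minimum. The harmonic treatment gives a 30.7 kcal/mol barrier in free energy (harmonic, 1 atm) above the reactant at its lowest located minimum at ωB97M-V/def2-TZVP//B3LYP-D3(BJ)/def2-SVP in the gas phase. Treating the low modes after Grimme gives a 30.8 kcal/mol barrier in free energy (low modes after Grimme, 1 atm) above the reactant at its lowest located minimum at ωB97M-V/def2-TZVP//B3LYP-D3(BJ)/def2-SVP in the gas phase. Moving to the molar standard state gives a 30.7 kcal/mol barrier in free energy (harmonic, 1 M) above the reactant at its lowest located minimum at ωB97M-V/def2-TZVP//B3LYP-D3(BJ)/def2-SVP in the gas phase and, with the low modes after Grimme, a 30.8 kcal/mol barrier in free energy (low modes after Grimme, 1 M) above the reactant at its lowest located minimum at ωB97M-V/def2-TZVP//B3LYP-D3(BJ)/def2-SVP in the gas phase.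

The method can be varied while the structures stay put. Keeping the structures of the saddle point and of the minima on both sides as B3LYP-D3(BJ)/def2-SVP gave them, the barrier in electronic energy above the reactant at its lowest located minimum in the gas phase is 19.5 kcal/mol at B3LYP-D3(BJ)/def2-SVP, 22.0 kcal/mol at B3LYP/6-31G(d), 26.8 kcal/mol at PBE0-D3(BJ)/def2-SVP, 28.9 kcal/mol at ωB97X-D/6-311+G(d,p) and 33.6 kcal/mol at ωB97M-V/def2-TZVP. Each of these levels can also be placed against the one that supplied the geometry. Set against B3LYP-D3(BJ)/def2-SVP, B3LYP/6-31G(d)//B3LYP-D3(BJ)/def2-SVP raises the barrier, counted from the reactant at its lowest located minimum, by 2.6 kcal/mol, both in electronic energy in the gas phase. Next, set against B3LYP-D3(BJ)/def2-SVP, PBE0-D3(BJ)/def2-SVP//B3LYP-D3(BJ)/def2-SVP raises the barrier, counted from the reactant at its lowest located minimum, by 7.3 kcal/mol, both in electronic energy in the gas phase. Finally, set against B3LYP-D3(BJ)/def2-SVP, ωB97X-D/6-311+G(d,p)//B3LYP-D3(BJ)/def2-SVP raises the barrier, counted from the reactant at its lowest located minimum, by 9.5 kcal/mol, both in electronic energy in the gas phase.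

The step ends with a reaction energy of 3.2 kcal/mol in electronic energy between the minima at the two ends of the path at B3LYP-D3(BJ)/def2-SVP in the gas phase. The same minima give a reaction energy of 15.8 kcal/mol in electronic energy between the minima at the two ends of the path at ωB97M-V/def2-TZVP//B3LYP-D3(BJ)/def2-SVP in the gas phase. The separated molecules give a reaction energy of 19.5 kcal/mol in electronic energy between the separate, relaxed molecules of the two sides at ωB97M-V/def2-TZVP//B3LYP-D3(BJ)/def2-SVP in the gas phase. The blind forecast of 13.0 kcal/mol for the reaction energy in electronic energy between the separate, relaxed molecules of the two sides at ωB97M-V/def2-TZVP//B3LYP-D3(BJ)/def2-SVP in the gas phase was 6.5 kcal/mol too low.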